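`O=C1CC[N+:5](=[CH2:6])[N-:1]1.C/[CH:3]=[CH:2]/C>>C[C@@H:3]1[CH2:6][N:5]2CCC(=O)[N:1]2[C@H:2]1C`

`O=C1CC[N+:5](=[CH2:6])[N-:1]1.CO/[CH:2]=[CH:3]/C>>CO[C@H:2]1[N:1]2C(=O)CC[N:5]2[CH2:6][C@@H:3]1C`

The two reactions drawn here belong to one class: read from left to right, each is a 1,3-dipolar cycloaddition of an azomethine imine to an alkene.

Same in both: the azomethine imine and the bonds it makes. The dipole is a five-membered ring of two adjacent nitrogens, two methylene carbons and a carbonyl carbon. N5 carries the formal plus charge and the exocyclic methylene C6; N1 carries the formal minus charge and is bonded to the carbonyl carbon. The partner is a trans alkene in both members, with C2 and C3 as its double-bonded carbons and a methyl group on C3.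

Two bonds form: C6-C3 and N1-C2. No bond breaks outright. C6-N5 drops to a single bond, and so does C3-C2. The carbonyl group and the ring methylenes stay as they are.

Now the one change. It sits on C2: a methyl group in the methyl member, a methoxy group, attached through its oxygen, in the methoxy member. That puts the changed group directly on a reacting atom, the carbon that takes the new bond to N1.

Products: each is a neutral bicycle of two five-membered rings sharing the nitrogen-nitrogen bond. The new ring runs through N1, N5, C6, C3 and C2.

The energies at both levels rest on the geometries optimised at B3LYP-D3(BJ)/def2-SVP; the barriers are given in electronic energy, in the gas phase; either member's barrier starts from the separated molecules; gaps of 1.0 kcal/mol or less are left uncalled.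

At M06-2X/def2-TZVP the calculation gives 12.2 kcal/mol for the methyl member and 8.8 kcal/mol for the methoxy member; the gap is 3.4 kcal/mol, and the lower barrier is the methoxy member's.

At ωB97M-V/def2-TZVP, the methyl member has a barrier of 11.1 kcal/mol and the methoxy member one of 7.4 kcal/mol: the two lie 3.7 kcal/mol apart, and the methoxy member has the lower barrier.

With the change of level the methyl member's barrier moves by -1.1 kcal/mol and the methoxy member's by -1.4 kcal/mol; the methoxy member's barrier less the methyl member's makes a gap of -3.4 kcal/mol before the change and of -3.7 kcal/mol after, a move of 0.3 kcal/mol.

Over 262 counted pairs, made of 305 reactions of this class, the same change of level moves a barrier by 0.7 kcal/mol in the median and a pair's gap by 0.2 kcal/mol, sizes without sign; eight of ten gaps move by 0.4 kcal/mol or less; where the gap is called at M06-2X/def2-TZVP, in 208 pairs, the order holds at ωB97M-V/def2-TZVP in 200, turns in none and is too close to call in 8; the class's count takes in this pair too.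

Should a further pair of this class come up, what the gap is at M06-2X/def2-TZVP serves as the estimate at ωB97M-V/def2-TZVP, and eight of ten stay within 0.4 kcal/mol of that; the barriers themselves move at least twice as far: 0.7 kcal/mol in the median against 0.2 kcal/mol; none of these numbers says how accurate either level is.

This pair's own move of the gap, 0.3 kcal/mol, lies within the 0.4 kcal/mol that covers eight cases of ten; and the order stands: the lower barrier is the methoxy member's at M06-2X/def2-TZVP and at ωB97M-V/def2-TZVP.

How often such an estimate holds was counted on some computed cases of the class; for further cases it may hold less often.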